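Could you walk me through this step: which bonds change, how high is the barrier, and what does the transition state look like?

Begin with what the forecaster could see, and what not. It was given the structures, the bonds that change, the level and the medium, and it was given no number from the calculation. The step as drawn is `C1COC([C:7](=[CH2:6])[CH2:5][O:2][C:1]#[N:8])O1>>C1COC([C:7]([CH2:6][N:8]=[C:1]=[O:2])=[CH2:5])O1`.

The step drawn here, read from left to right, is a [3,3]-sigmatropic rearrangement of an allylic cyanate or thiocyanate to an isocyanate or isothiocyanate.

Read the left side along its chain. C5 is a methylene carbon bonded to O2 and to C7. C7 carries a five-membered ring with two oxygens, and a double bond joins it to the terminal methylene carbon C6. O2 is bonded to C1, and a triple bond joins C1 to N8. On the right side the same ring stays on C7, N8 is bonded to C6, and C1 has a double bond on each side, to N8 and to O2.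

The drawing therefore asks for these changes. N8-C6 forms. O2-C5 breaks. C7-C6 drops to a single bond. C5-C7 rises to a double bond. C1-O2 rises to a double bond. N8-C1 drops to a double bond. Walk from C6 through C7, C5, O2 and C1 to N8 and you have a chain of six atoms. Its two ends are the atoms of the new bond, so the reacting atoms form a ring of six at the transition state.

Now the forecaster's reasoning. The forecaster thought the cyanate an unhappy arrangement and expected the isocyanate to be considerably more stable. The forecaster reasoned that such a strongly downhill step should pass through an early transition state. The forecaster judged that the ring on C7 should neither lower nor raise the barrier much. It reasoned that this group would stand on neither terminus of the reacting chain. The forecaster expected a shift of this type to run at a mild temperature, and it guessed a figure for the barrier from that.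

For the geometry, it expected the breaking bond O2-C5 to be stretched only modestly. It expected the forming bond N8-C6 to be still long, and it expected that bond to exceed O2-C5 in length. The forecaster reasoned that the nitrogen end would still be approaching a terminal alkene carbon. The forecaster argued that the oxygen-carbon bond should need only partial loosening at an early saddle point.

Now to the calculation, and to the energies. For these, the level is ωB97M-V/def2-TZVP//B3LYP-D3(BJ)/def2-SVP in the gas phase, the energies are given in free energy (harmonic, 1 M) and a barrier is counted from the reactant at its lowest located minimum, unless something else is named.

The climb comes out as a barrier of 20.0 kcal/mol at ωB97M-V/def2-TZVP//B3LYP-D3(BJ)/def2-SVP in the gas phase, in free energy (harmonic, 1 M), above the reactant at its lowest located minimum.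

The blind forecast of 22.0 kcal/mol for the barrier in free energy (harmonic, 1 M) above the reactant at its lowest located minimum at ωB97M-V/def2-TZVP//B3LYP-D3(BJ)/def2-SVP in the gas phase lies 2.0 kcal/mol over the calculated value and counts as a hit.

The step as a whole comes to a reaction energy of -26.7 kcal/mol at ωB97M-V/def2-TZVP//B3LYP-D3(BJ)/def2-SVP in the gas phase, in free energy (harmonic, 1 M), between the reactant and the product, each at its lowest located minimum.

Turn next to the geometry, beginning with the bond that breaks. The path opens with O2-C5 measuring 1.47 Å at the reactant end of the path. The optimised structure then has O2-C5 measuring 2.04 Å at the transition state.

The forecast of 1.95 Å for O2-C5 is 0.09 Å shorter than the calculated value and counts as a hit.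

For the bond that forms, the path ends with N8-C6 measuring 1.44 Å at the product end of the path, and the optimised structure has N8-C6 measuring 2.43 Å at the transition state.

The forecast of 2.15 Å for N8-C6 is 0.28 Å shorter than the calculated value.

Lengths are one measure of the ring, and electrons give another. Charges are IAO charges and bond orders are Wiberg bond orders in the IAO basis, at B3LYP-D3(BJ)/def2-SVP. The atoms of the two changing bonds can be followed one by one. The oxygen has -0.28 e on O2 at the reactant end of the path and -0.38 e on O2 at the transition state. The nitrogen has -0.35 e on N8 at the reactant end of the path and -0.40 e on N8 at the transition state. The carbon that lets go of oxygen has -0.04 e on C5 at the reactant end of the path and -0.10 e on C5 at the transition state. The carbon that takes up nitrogen has -0.25 e on C6 at the reactant end of the path and -0.15 e on C6 at the transition state.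

Around the ring, the bonds being made and broken stand at an N8-C6 bond order of 0.19 and an O2-C5 bond order of 0.34. The two bonds to C1 show a C1-O2 bond order of 1.52 and an N8-C1 bond order of 2.38. The two bonds to C7 show a C5-C7 bond order of 1.38 and a C7-C6 bond order of 1.55.

How far have the two bonds come? N8-C6 has covered 19% of the way to its product bond order. On the other side of the ring, O2-C5 has covered 60% of the way to its product bond order. On average the two forming and breaking bonds stand at 39% of their change in bond order, with a synchronicity of 0.48 at the transition state. Along the path N8-C6 lags behind O2-C5. As for the course of the path, the path runs in one stage.

That leaves the position of the transition state on the path. The blind forecast that the transition state would be early holds: this is an early transition state.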